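Question: what barrier does the step `COC(=O)[C:8]#[N+:1][N-:3]C.CC(C)[C:4]#[C:7]C>>COC(=O)[c:8]1[n:1][n:3](C)[c:7](C)[c:4]1C(C)C` have, where does it stand among steps of its class, and what is to be allowed for on a next step of that class? On the nitrile imine `C[N-:3][N+:1]#[C:8]C(=O)OC`, C8 carries a methyl ester group and is triply bonded to N1, which bears the formal positive charge; N1 is bonded to N3, which bears the formal negative charge and a methyl group. On the alkyne `C[C:7]#[C:4]C(C)C`, the triple bond C4-C7 has an isopropyl group on C4 and a methyl group on C7. The step drawn here, read from left to right, is a 1,3-dipolar cycloaddition of a nitrile imine to an alkyne. Two bonds form: C8-C4 joins the ester-bearing carbon of the nitrile imine to the isopropyl-bearing alkyne carbon, and N3-C7 joins the methyl-bearing nitrogen to the methyl-bearing alkyne carbon. These new bonds close a five-membered pyrazole ring, `COC(=O)[c:8]1[n:1][n:3](C)[c:7](C)[c:4]1C(C)C`, in which N1 and N3 are formally neutral. Gas phase, electronic energies, barriers from the separated molecules; the geometries come from B3LYP-D3(BJ)/def2-SVP. The barrier of this step: 12.0 kcal/mol at M06-2X/def2-TZVP; 9.5 kcal/mol at ωB97M-V/def2-TZVP; the move, -2.5 kcal/mol. Its class, 112 steps computed alike, has a median of -1.5 kcal/mol for that change, with eight of ten from -2.1 kcal/mol to -1.1 kcal/mol: this step lies under the lower end of that span. Take the barrier at M06-2X/def2-TZVP of a next step computed alike and add the median of its class; the barrier at ωB97M-V/def2-TZVP should lie within 0.6 kcal/mol of that: in the class itself that held for eight of ten or more of the steps. If nothing is added, this step's barrier at M06-2X/def2-TZVP is 2.5 kcal/mol off the one at ωB97M-V/def2-TZVP; the class's median added gives a sum of 10.5 kcal/mol, 1.0 kcal/mol away: outside the allowance. The 112 steps counted do not include this step.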